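The groups at the reacting atoms can be read straight from the drawing, `N[C:3](N[O:1][CH:7]=O)=[O:8]>>N[C:3]1([O:8][CH:7]=O)N[O:1]1`. C3 is a carbonyl carbon with O8 as its oxygen, and it bears an amino group and a nitrogen that carries one hydrogen; that nitrogen is bonded to O1, and O1 bears C7, the carbon of a formyl group. Two carbon-oxygen bonds form, a carbon-oxygen bond breaks and a carbon-oxygen double bond becomes a single bond: this pattern the step shares with the other members of its class, steps that start from one molecule, all from two public data sets, all recomputed alike. The sorting looks at the changing bonds and at which of them share an atom, at nothing beyond in the molecule; the members hold up to 10 non-hydrogen atoms. The reactant `N[C:3](=[O:8])N[O:1][CH:7]=O` is an open chain with two carbonyl groups, at C3 and at C7, and a nitrogen-oxygen single bond between them. C7-O1 breaks and C7-O8 forms; C3-O1 forms and C3-O8 drops to a single bond. At the saddle point C3, O8, C7 and O1 form a ring of four atoms. The product `N[C:3]1([O:8][CH:7]=O)N[O:1]1` holds a new three-membered ring of C3, O1 and the nitrogen between them. C3 now bears four single bonds, to that nitrogen, to O1, to O8 and to the amino group, and O8 carries the formyl group, which makes a formate on C3. Counted from the minimum at the reactant end of the path: electronic energies, gas phase, geometries from B3LYP-D3(BJ)/def2-SVP throughout. This step's barrier is 59.3 kcal/mol at M06-2X/def2-TZVP and 56.7 kcal/mol at ωB97M-V/def2-TZVP: it moves by -2.6 kcal/mol. In its class, 72 steps computed alike, the same change comes to -3.0 kcal/mol in the median and to between -3.9 kcal/mol and -2.4 kcal/mol in eight of ten: this step lies inside that span. What carries over to a next step computed alike is the barrier at M06-2X/def2-TZVP plus the class's median, with an allowance of 0.9 kcal/mol, as an estimate of the barrier at ωB97M-V/def2-TZVP: it held in eight of ten or more of these steps. If nothing is added, this step's barrier at M06-2X/def2-TZVP is 2.6 kcal/mol off the one at ωB97M-V/def2-TZVP; with the median added the sum reads 56.3 kcal/mol and misses by 0.4 kcal/mol: within the allowance. This step is one of the 72 steps counted.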